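Bonds to make, reading `C/[CH:4]=[CH:1]/[CH:5]=[CH2:2].COC[C:6](C)=[S:8]>>COC[C@@:6]1(C)[C@@H:4](C)[CH:1]=[CH:5][CH2:2][S:8]1`: C4-C6, a carbon-carbon bond, and C2-S8, a carbon-sulfur bond. As drawn, from left to right, this step is a hetero-Diels-Alder reaction of a diene with a thiocarbonyl compound.

Two molecules stand on the left. The diene `[CH2:2]=[CH:5]/[CH:1]=[CH:4]/C` is drawn trans about C4-C1, and its diene unit runs from C4, which carries a methyl group, through C1 and C5 to C2, a methylene end. The thiocarbonyl compound `COC[C:6](C)=[S:8]` has its double bond between C6 and S8, and C6 carries a methyl group and a methoxymethyl group. One molecule stands on the right: `COC[C@:6]1(C)[S:8][CH2:2][CH:5]=[CH:1][C@@H:4]1C`, a six-membered ring with one sulfur atom in it. Gone from the drawing are the double bonds C6-S8, C4-C1 and C5-C2: each drops to a single bond. C1-C5 rises to a double bond in the ring. C4 and C6 are adjacent stereocentres on the right, each with its configuration drawn. At the transition state the reacting atoms form a ring of six atoms, endo with methoxymethyl as the reference group.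

Geometries, harmonic frequencies and energies are all computed at B3LYP-D3(BJ)/def2-SVP in the gas phase; both reaction energies are differences between the separate, relaxed molecules of the two sides, product side less reactant side; throughout this class two molecules become one; 298.15 K, every species an ideal gas at 1 atm; the entropy term means minus the temperature times the entropy of the product side less that of the reactant side, so lost entropy shows as a plus. A correction of +20.2 kcal/mol leads from this step's reaction energy of -36.7 kcal/mol in electronic energy to -16.5 kcal/mol in free energy. +16.7 kcal/mol is the entropy term by itself: two freely moving molecules have become one, which trades translation and rotation for vibration; beside the entropy term stands +3.5 kcal/mol of zero-point energy and thermal enthalpy. Whatever the class, over 30,148 computed steps in which two molecules become one, the largest with 28 non-hydrogen atoms, the median correction is +18.1 kcal/mol, four in five from +16.0 kcal/mol to +19.8 kcal/mol; without a class to go by, the rule by the count of molecules gives the estimate: the electronic reaction energy plus 18.1 kcal/mol, with a margin of 2.1 kcal/mol. That margin comes from the classes counted, most of them cycloadditions, and does not hold for every class: many steps that join two molecules add only about 15 kcal/mol. Counting this class alone, 160 steps give a median correction of +17.9 kcal/mol, four in five between +16.9 kcal/mol and +18.9 kcal/mol; this step's own correction lies over that range. The class's rule gives a further step's reaction energy in free energy as its electronic reaction energy plus 17.9 kcal/mol, and its margin is 1.0 kcal/mol (how far that range reaches from its median: at least four in five of the counted steps stay within that margin); it is the correction's spread that the margin measures: how accurate the reaction energy is at this level is another matter. Here the rule by the count of molecules yields -18.6 kcal/mol and the calculation -16.5 kcal/mol: a gap of 2.1 kcal/mol, inside that rule's margin of 2.1 kcal/mol. By the class's median, -36.7 kcal/mol plus 17.9 kcal/mol, the estimate for this step is -18.8 kcal/mol: a gap of 2.3 kcal/mol to the computed -16.5 kcal/mol, outside the class's margin of 1.0 kcal/mol; the nearer estimate is the one by the count of molecules.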